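A: The bonds in `c1c([c:2]c(C(c2ccccc2)=O)c(Cl)c1)N(C[CH:1]=[CH2:7])C(c1c(c(Br)cc(c1)Br)O)=O>>c1(c(C(c2ccccc2)=O)[c:2]2c(N(C(=O)c3c(O)c(cc(Br)c3)Br)C[C@H:1]2[CH2:7])cc1)Cl` are these: C1-C2 forms, and C7-C1 falls to a single bond. No bond breaks as drawn.

B: And the class of step?

A: As drawn, the step is an attack of an aryl radical on an allyl group that makes a five-membered ring.

B: What stands around the reacting atoms?

A: C2 is the radical carbon of the chlorinated ring. One neighbour of C2 bears the nitrogen, the other bears the benzoyl group, and chlorine stands on the next ring carbon beyond the benzoyl group. C1 is the inner alkene carbon of the allyl group, and C7 is its terminal methylene. The nitrogen also carries a dibromo-hydroxybenzoyl group.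

B: So C2 bonds to the inner carbon, and C7 is the radical centre in the product?

A: As drawn, yes: C7 is a methylene radical carbon outside the new ring, bonded to C1.

B: How far apart are C1 and C2 in the transition state, and how much has C7-C1 stretched there?

A: Take the double bond in the reactant for comparison. The optimised structures give a C7-C1 distance of 1.33 Å at the start of the path. Beside it stand a C1-C2 distance of 2.35 Å in the transition structure and a C7-C1 distance of 1.34 Å in the transition structure.

B: And in the product?

A: The computation gives C1-C2 of length 1.52 Å at the product end of the path and a C7-C1 distance of 1.48 Å at the path's product end.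

B: How high is the barrier for this closure?

A: Here the scale is gas-phase electronic energy, from the minimum at the start of the path. Behind energies and geometries stands the neural network potential OrbMol v2. The closure faces a 1.7 kcal/mol barrier. One initial conformer lies behind the barrier.

B: Where does the step finish in energy?

A: The closure comes out with a -34.6 kcal/mol reaction energy, from one end of the path to the other. The potential was fitted to ωB97M-V/def2-TZVPD.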